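The bonds that have to be made and broken can be read from the drawing: `CO[C:4]1=[CH:3][C:9](=O)[C@H:5]1c1ccoc1>>CO/[C:4]([CH:3]=[C:9]=O)=[CH:5]\c1ccoc1`. The step drawn here, read from left to right, is an electrocyclic ring opening of a cyclobutenone to a vinylketene.

On the left is a four-membered ring ketone with one double bond in the ring, carrying a methoxy group and a furan ring. On the right is an open chain that ends in a ketene. The one bond that breaks outright is C9-C5, and the ring opens at that point. Every pair of atoms bonded on the right is already bonded on the left; what the others do is change between single and double. C3-C4, the double bond of the ring on the left, drops to a single bond. C9-C3, drawn single on the left, rises to a double bond, and C9 on the right carries two double bonds, one to C3 and one to its oxygen. C4-C5, also drawn single on the left, rises to a double bond. The methoxy group sits on C4. The furan ring sits on C5 and is attached through one of its beta carbons. On the left C5 is a stereocentre, drawn with one definite configuration; on the right it is a doubly bonded carbon with a hydrogen. Across the new C4-C5 double bond, the drawing puts the methoxy group and the furan ring on the same side.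

The two reaction energies told here are taken between the minima at the two ends of the path, as the product side's energy less the reactant side's; in this class one molecule becomes another; the geometries, the harmonic frequencies and the energies all come from one level, B3LYP-D3(BJ)/def2-SVP in the gas phase. This step's reaction energy is 1.4 kcal/mol in electronic energy and 0.0 kcal/mol with zero-point energy: a correction of -1.4 kcal/mol. Every vibration keeps some energy even at absolute zero, its zero-point energy; no molecule is gained or lost here, so the correction reflects stiffer or softer vibrations, not more or fewer of them. Whatever the class, over 550 computed steps in which one molecule becomes another, the largest with 23 non-hydrogen atoms, the median correction is +0.3 kcal/mol, four in five from -1.0 kcal/mol to +2.1 kcal/mol; where no class is known, nothing is added to the electronic reaction energy; keep a margin of 1.8 kcal/mol. Within the class, over 127 counted steps, the correction has its median at -0.9 kcal/mol; -1.3 kcal/mol to -0.5 kcal/mol holds four of five; this step lies under that range. With the class known, take 0.9 kcal/mol off a further step's electronic reaction energy to get the one with zero-point energy, with a margin of 0.4 kcal/mol, that range's farthest reach from its median; the two margins come from how far the corrections scatter; the error of the level itself is in neither. Here the rule by the count of molecules leaves 1.4 kcal/mol as it stands, and the calculation gives 0.0 kcal/mol: a gap of 1.4 kcal/mol, inside that rule's margin of 1.8 kcal/mol. With the class's median instead, 1.4 kcal/mol less 0.9 kcal/mol makes 0.5 kcal/mol, 0.5 kcal/mol away from the computed 0.0 kcal/mol, outside the class's margin of 0.4 kcal/mol; here the class's rule comes nearer.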